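Groups at the reacting atoms, read straight off the drawing `C[SiH2:9][CH2:5]/[CH:7]=[CH:2]/Br>>C[SiH2:9][C@H:2](Br)[CH:7]=[CH2:5]`: a methyl group and two hydrogens on Si9, bromine and one hydrogen on C2.

As drawn, from left to right, this step is a 1,3-silyl shift of an allylsilane.

Left molecule, for my notes: an open chain with Si9 bonded to the methylene carbon C5, C5 bonded to C7, and C7 doubly bonded to C2. Right molecule: also an open chain, now ending in a terminal methylene, with C5 doubly bonded to C7 and C7 singly bonded to C2. Both molecules are allylsilanes, each with Si9 on a carbon next to the double bond. On the product side, C2 has four different partners (bromine, hydrogen, Si9 and C7) and is drawn as a stereocentre. New on the product side: Si9-C2. Gone: Si9-C5. C5-C7 rises to a double bond, and C7-C2 drops to a single bond.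

By reaction energy is meant the difference between the reactant and the product, each at its lowest located minimum; the geometries come from B3LYP-D3(BJ)/def2-SVP and stay the same at both levels; the energies are electronic, in the gas phase.

From B3LYP/def2-SVP to B3LYP-D3(BJ)/def2-SVP this step's reaction energy goes from 1.4 kcal/mol to 0.3 kcal/mol; that is a shift of -1.1 kcal/mol.

For this class (227 counted steps), the shift has its median at -2.0 kcal/mol; -2.8 kcal/mol to -0.7 kcal/mol holds eight of ten; among those counted, this step lies inside that span.

Given a further step of the class, the estimate of the reaction energy at B3LYP-D3(BJ)/def2-SVP is the value at B3LYP/def2-SVP less 2.0 kcal/mol, usually to within 1.3 kcal/mol (how far that span reaches from its median); that margin is on the change of level alone.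

This step by the rule: 1.4 kcal/mol less 2.0 kcal/mol comes to -0.6 kcal/mol, against 0.3 kcal/mol at B3LYP-D3(BJ)/def2-SVP; the two values lie 0.9 kcal/mol apart, inside the margin.

How often such an estimate holds was counted on some computed cases of the class; for further cases it may hold less often.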